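`FC(F)(F)[C:9]([CH:8]=[CH2:4])=[CH2:1].C[C:2](C(=O)C(F)(F)F)=[CH2:7]`

Student: How high is the barrier for this ring closure, and how far does that number differ from one level of theory to another?

Tutor: Two bonds have to be made, C4-C2 and C1-C7, in the step drawn as `FC(F)(F)[C:9]([CH:8]=[CH2:4])=[CH2:1].C[C:2](C(=O)C(F)(F)F)=[CH2:7]>>C[C@@:2]1(C(=O)C(F)(F)F)[CH2:4][CH:8]=[C:9](C(F)(F)F)[CH2:1][CH2:7]1`. No link between two atoms is cut; the other changes are in bond order. Read the diene `FC(F)(F)[C:9]([CH:8]=[CH2:4])=[CH2:1]` along its chain: C1 is double-bonded to C9, which carries the trifluoromethyl group, C9 is joined to C8, and C8 is double-bonded to C4. C1 and C4 are the ends of that chain. In the other molecule, `C[C:2](C(=O)C(F)(F)F)=[CH2:7]`, C2 carries a methyl group and the trifluoroacetyl group, and C7 is the methylene end of the double bond C2-C7. In the product `C[C@@:2]1(C(=O)C(F)(F)F)[CH2:4][CH:8]=[C:9](C(F)(F)F)[CH2:1][CH2:7]1`, C2-C7 drops to a single bond, C4-C8 and C9-C1 each drop to a single bond, and C8-C9 rises to a double bond. The six atoms C2, C4, C8, C9, C1 and C7 make up the ring of the product. As drawn, from left to right, this step is a Diels-Alder reaction.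

Now to your question. The saddle point and the minima on both sides were optimised at B3LYP-D3(BJ)/def2-SVP, and the transition state is exo, with the reacting atoms in a ring of six atoms. Every other level in this answer is a single point on those geometries. How high is the barrier at the level of the optimisation, what does each further level give, and how far apart do the numbers stand?

One convention comes ahead of any energy. The level is B3LYP-D3(BJ)/def2-SVP in the gas phase, the energies are given in electronic energy and a barrier is counted from the separated molecules, unless something else is named.

The step starts with a 6.7 kcal/mol barrier in electronic energy above the separated molecules at B3LYP-D3(BJ)/def2-SVP in the gas phase. Across the whole step the calculation finds a reaction energy of -46.7 kcal/mol in electronic energy between the separate, relaxed molecules of the two sides at B3LYP-D3(BJ)/def2-SVP in the gas phase.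

Now keep the structures as they stand and change the level. What does the next single point give? The step comes out with a 9.4 kcal/mol barrier in electronic energy above the separated molecules at PBE0-D3(BJ)/def2-TZVP//B3LYP-D3(BJ)/def2-SVP in the gas phase. How far is that from the figure we began with? From B3LYP-D3(BJ)/def2-SVP to PBE0-D3(BJ)/def2-TZVP//B3LYP-D3(BJ)/def2-SVP the barrier, counted from the separated molecules, rises by 2.7 kcal/mol; both barriers are in electronic energy in the gas phase. For the whole step there is a reaction energy of -49.5 kcal/mol in electronic energy between the separate, relaxed molecules of the two sides at PBE0-D3(BJ)/def2-TZVP//B3LYP-D3(BJ)/def2-SVP in the gas phase.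

One more single point remains. What does it give for the barrier? Here the step carries a 15.7 kcal/mol barrier in electronic energy above the separated molecules at ωB97M-V/def2-TZVP//B3LYP-D3(BJ)/def2-SVP in the gas phase. The two sides of the reaction stand apart by a reaction energy of -47.5 kcal/mol in electronic energy between the separate, relaxed molecules of the two sides at ωB97M-V/def2-TZVP//B3LYP-D3(BJ)/def2-SVP in the gas phase. And the distance from the level of the optimisation? From B3LYP-D3(BJ)/def2-SVP to ωB97M-V/def2-TZVP//B3LYP-D3(BJ)/def2-SVP the barrier, counted from the separated molecules, rises by 9.0 kcal/mol; both barriers are in electronic energy in the gas phase.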